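Look at the reacting atoms in `O=[C:7]=[CH:5]Cl.Fc1ccc([CH:4]=[O:2])cc1>>O=[C:7]1[C@@H:5](Cl)[C@@H:4](c2ccc(F)cc2)[O:2]1`: C5 carries a chlorine and a hydrogen, and C4 carries a hydrogen and a para-fluorophenyl ring. As drawn, from left to right, this step is a [2+2] cycloaddition of a ketene with a carbonyl compound to a beta-lactone.

What are the two molecules on the left? One is chloroketene, in which C5 is double-bonded to C7, and C7, the central carbon, is double-bonded to a terminal oxygen. The other is para-fluorobenzaldehyde, whose aldehyde carbon C4 is double-bonded to O2. And what stands on the right? You find one molecule, and its lactone ring is four-membered. Which bonds are new there? C5-C4 forms, and C7-O2 forms. What has gone? You will find no drawn bond broken, but two double bonds are gone: C5-C7 drops to a single bond, and C4-O2 drops to a single bond. O2 is now the ring oxygen, bonded to C4 and C7, and C7 is the lactone carbonyl carbon, with its double-bonded oxygen outside the ring. Where are the stereocentres? The reactants have none as drawn, whereas the product has two, C5 and C4, each drawn with a defined configuration.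

Electronic energies in the gas phase are used throughout; the two levels differ in how the energy is computed, not in the structures: the geometries are those of B3LYP-D3(BJ)/def2-SVP; a reaction energy is the difference between the separate, relaxed molecules of the two sides. At B3LYP-D3(BJ)/def2-SVP this step's reaction energy is -32.1 kcal/mol; at B3LYP-D3(BJ)/def2-TZVP it is -26.5 kcal/mol; the shift is +5.6 kcal/mol. Over 383 counted steps of this class, the shift has a median of +6.3 kcal/mol, eight of ten from +5.4 kcal/mol to +7.4 kcal/mol; among those counted, this step lies inside that span. For a further step in this class, its reaction energy at B3LYP-D3(BJ)/def2-SVP plus 6.3 kcal/mol stands for the one at B3LYP-D3(BJ)/def2-TZVP, usually to within 1.1 kcal/mol, as far as that span reaches from the median; it is the shift's spread that the margin measures: how near either level comes to the true value is another matter. Worked on this step, -32.1 kcal/mol plus 6.3 kcal/mol makes -25.8 kcal/mol, where B3LYP-D3(BJ)/def2-TZVP gives -26.5 kcal/mol, a gap of 0.7 kcal/mol, inside the margin.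

How often such an estimate holds was counted on some computed cases of the class; for further cases it may hold less often.

With the geometries unchanged, a better level, ωB97M-V/def2-TZVP, gives this step a reaction energy of -33.6 kcal/mol.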